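My step is `CO[Si:3]OC.C1CC1[SiH3:4]>>CO[SiH:3](OC)[SiH2:4]C1CC1`, and partner A is `CO[Si:3]OC`, which bears Si3, and partner B is `[SiH3:4]C1CC1`, which bears Si4 and H4. I begin with the frontier orbitals. Partner A has the HOMO of partner A at -6.7 eV at B3LYP-D3(BJ)/def2-SVP and the LUMO of partner A at -1.0 eV at B3LYP-D3(BJ)/def2-SVP. Partner B has the HOMO of partner B at -8.0 eV at B3LYP-D3(BJ)/def2-SVP and the LUMO of partner B at 1.1 eV at B3LYP-D3(BJ)/def2-SVP. Which pairing of filled and empty orbital has the narrower gap? The gap from the HOMO of partner B to the LUMO of partner A at B3LYP-D3(BJ)/def2-SVP, 7.0 eV, is smaller than the gap from the HOMO of partner A to the LUMO of partner B at B3LYP-D3(BJ)/def2-SVP, 7.8 eV. I note that and go to the structures.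

As drawn, from left to right, this step is an insertion of a silylene into the Si-H bond of a hydrosilane. The silylene in this step bears two groups bonded through oxygen on its silicon. Two methoxy groups sit on Si3. Partner B carries a three-membered carbon ring. That ring is bonded to Si4, which also holds H4. Now the bonds. Si3-Si4 forms. Si3-H4 forms. Si4-H4 breaks. So H4 passes from Si4 to Si3 in the same step. Two questions stand open. How far has each bond come at the transition state? And how high is the climb?

One convention comes first: by bond order is meant the Wiberg bond order in the IAO basis, by charge the IAO charge, at B3LYP-D3(BJ)/def2-SVP. The saddle point shows lengths of 2.39 Å for Si3-Si4 and 1.83 Å for Si3-H4 and 1.72 Å for Si4-H4 at the transition state. The product end has Si3-Si4 measuring 2.34 Å at the product end of the path and Si3-H4 measuring 1.50 Å. The reactant end has Si4-H4 measuring 1.49 Å at the reactant end of the path. Where does H4 stand between its two silicon atoms at the saddle point? Si3-H4 at the transition state, 1.83 Å, is longer than Si4-H4, 1.72 Å.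

Now the bond orders. Si3-Si4 has made 74% of its change in bond order at the transition state. Si3-H4 has made 55% of its change in bond order, and Si4-H4 has made 57% of its change in bond order. I compare the two new bonds directly: Si3-Si4 is further along than Si3-H4 at the transition state. Where on the path does that put the saddle point? On average the three forming and breaking bonds stand at 62% of their change in bond order at the transition state, and this is a late transition state. How does the path run? The path runs in one stage.

Which partner has given electrons by this point? Partner A has given up 0.06 e of charge at the transition state, and partner B has taken up 0.06 e of charge at the transition state.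

Energies come next. The level is ωB97M-V/def2-TZVP//B3LYP-D3(BJ)/def2-SVP in the gas phase, the energies are given in electronic energy and a barrier is counted from the separated molecules, unless something else is named. What does it cost to bend each partner into shape? The calculation has an electronic distortion energy of partner A of 4.1 kcal/mol at B3LYP-D3(BJ)/def2-SVP in the gas phase. Partner B needs an electronic distortion energy of partner B of 30.8 kcal/mol at B3LYP-D3(BJ)/def2-SVP in the gas phase. What comes back from the contact of the two? I read an electronic interaction energy of -10.7 kcal/mol between the two distorted partners at the transition state at B3LYP-D3(BJ)/def2-SVP in the gas phase. The 4.1 kcal/mol of electronic energy to distort partner A, the 30.8 kcal/mol of electronic energy to distort partner B and the electronic interaction energy of -10.7 kcal/mol between them add up to the barrier of 24.2 kcal/mol in electronic energy above the separated molecules at B3LYP-D3(BJ)/def2-SVP in the gas phase.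

I settle the climb now. The step has a barrier of 23.8 kcal/mol above the separated molecules, in electronic energy at ωB97M-V/def2-TZVP//B3LYP-D3(BJ)/def2-SVP in the gas phase. Where does it end? The step ends with a reaction energy of -25.8 kcal/mol between the separate, relaxed molecules of the two sides, in electronic energy at ωB97M-V/def2-TZVP//B3LYP-D3(BJ)/def2-SVP in the gas phase.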